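`C=CC[N+:3](=[CH2:9])[O-:1].C/[CH:6]=[CH:8]/C>>C=CC[N:3]1[CH2:9][C@@H:6](C)[C@H:8](C)[O:1]1`

`C=CC[N+:3](=[CH2:9])[O-:1].CO/[CH:8]=[CH:6]/C>>C=CC[N:3]1[CH2:9][C@@H:6](C)[C@H:8](OC)[O:1]1`

One class holds both reactions shown: taken from left to right as drawn, either one is a 1,3-dipolar cycloaddition of a nitrone to an alkene.

The methyl member and the methoxy member differ at a single place: the group on C8 is a methyl group in the methyl member and a methoxy group, bound to C8 through its oxygen, in the methoxy member. On the left-hand side of each reaction stand two molecules. One is the same nitrone in both members: N3 carries an allyl group, a double bond to the methylene carbon C9 and a single bond to O1, with a formal positive charge on N3 and a formal negative charge on O1. The other is an alkene whose double bond joins C8 to C6, which bears a methyl group. On the right-hand side stands one molecule, with a ring of five atoms in the sequence N3, C9, C6, C8, O1 and no formal charges. Two bonds form, C9-C6 and O1-C8. C9-N3 drops to a single bond, and C6-C8 drops to a single bond. The changed group sits directly on an atom whose bonds change: on the left-hand side on a carbon of the alkene double bond, on the right-hand side on the ring carbon C8, bonded to O1 and C6.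

Which member has the lower, that is the more negative, reaction energy is said only for differences above 1.0 kcal/mol; right-hand side less left-hand side, taken between the separate, relaxed molecules of the two sides: that is either member's reaction energy; the structures of reactants and products were optimised once, at B3LYP-D3(BJ)/def2-SVP, and their harmonic frequencies come from that level too; the level B3LYP-D3(BJ)/def2-SVP and the gas phase are common to the four reaction energies; free energy is meant at 298.15 K, with each molecule as an ideal gas at 1 atm; both reactions join two molecules into one; the entropy lost with the free motion of two molecules enters only the free energy, with a plus sign.

The methyl member has a reaction energy of -31.8 kcal/mol in electronic energy, the methoxy member one of -36.6 kcal/mol; the two differ by 4.8 kcal/mol, with the methoxy member the lower.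

Taken in free energy, the reaction energy is -14.9 kcal/mol in the methyl member's case and -18.8 kcal/mol in the methoxy member's: the methoxy member is lower in reaction energy by 3.9 kcal/mol.

The difference, the methoxy member's reaction energy less the methyl member's, is itself a reaction energy: that of a formal exchange, the methoxy member's reaction run forwards and the methyl member's run backwards.

From electronic energy to free energy, +16.9 kcal/mol is the shift of the methyl member's reaction energy and +17.8 kcal/mol that of the methoxy member's; the difference reads -4.8 kcal/mol in electronic energy and -3.9 kcal/mol in free energy and so changes by 0.9 kcal/mol.

The count for this class covers 286 pairs built from 353 reactions: 0.5 kcal/mol is the median size of a difference's change, 17.5 kcal/mol that of a reaction energy's shift; in eight pairs out of ten the change is 1.0 kcal/mol or less; a lower member is named in electronic energy in 195 pairs; in free energy that member stays lower in 174, gives way in none, and the call is too close in 21; this pair is part of that count.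

Given a further pair from this class, no correction is applied: the difference in electronic energy is taken over in free energy, and eight times out of ten that misses by 1.0 kcal/mol or less; the ranking is kept in 174 of 195 ranked pairs; one reaction energy alone shifts by 17.5 kcal/mol in the median, at least double the 0.5 kcal/mol of a difference; what is measured is the change of the kind of energy, not the error of the harmonic treatment.

In this pair the difference changes by 0.9 kcal/mol, within the rule's 1.0 kcal/mol; in electronic energy as in free energy, the lower reaction energy belongs to the methoxy member.

How often such an estimate holds was counted on some computed cases of the class; for further cases it may hold less often.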